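A: The forecaster had the structures, the bonds that change, the level, the medium and the question asked. It had no number of the calculation. The step as drawn is `CC(O[C@:7](Oc1ccccc1)([O-:5])[NH2+:1][C@@H](CC(C)C)C(OC[C@H]1C(=O)N2[C@@H](C[C@H](C2)O)C(=O)N1)=O)(C)C.[c:6]1(=[O:11])cccc[nH:2]1>>C(C)(C[C@@H](C(=O)OC[C@H]1C(N2C[C@H](O)C[C@H]2C(N1)=O)=O)[NH:1][C@@:7](OC(C)(C)C)(Oc1ccccc1)[OH:5])C.[c:6]1(cccc[n:2]1)[OH:11]`.

B: What does the drawing offer?

A: In the substrate, C7 carries four single bonds: to O5, to N1, to a phenoxy oxygen and to a tert-butoxy oxygen. O5 bears a formal negative charge. N1 bears a formal positive charge and two hydrogens, one of them H1. In the pyridone, H2 is bonded to N2, and O11 is on C6, the ring carbon next to N2.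

B: And on the right?

A: O5 carries the former H2, O11 carries the former H1, and neither N1 nor O5 bears a formal charge. Two bonds form, O5-H2 and H1-O11. Two break, N1-H1 and N2-H2.

A: As drawn, the step is a proton relay through 2-pyridone which converts a zwitterionic tetrahedral adduct into the neutral one.

B: What did the forecaster reason about the energy?

A: The forecaster reasoned that the charge-separated adduct was very unstable in the gas phase. It reasoned that the alkoxide on C7 was strongly basic and that the ammonium at N1 was a fairly strong acid. It expected neutralising these charges to release a lot of energy, even after paying for what it mistook for the less favourable pyridone tautomer; in the gas phase the free hydroxy form is in fact slightly the more stable. It concluded that the barrier should be mostly the cost of tightening the contacts and shifting the protons.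

B: And the transition state?

A: The forecaster pictured H2 moving first, pulled by the alkoxide at O5. It reasoned that this would make O11 a stronger base that draws H1 from N1. It expected the energy maximum to come when H1 was in flight or just before. It argued that the release of energy should put that maximum early. It expected N1-H1 at the transition state to be stretched and somewhat shorter than the developing H1-O11.

B: How high is the barrier?

A: The source of coordinates and energies is a neural network potential, OrbMol v2. Barriers start from the path's first minimum, in gas-phase electronic energy; in that minimum the molecules lie together as one complex. The step has a 6.0 kcal/mol barrier. The blind guess of 3.0 kcal/mol for the barrier proved 3.0 kcal/mol too low. One conformer and arrangement of the partners was followed, and a lower one is not ruled out.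

B: What is the balance of the step?

A: The calculation puts it at a -1.3 kcal/mol reaction energy, from start to end of the path, with the products still together as one complex. At this level, and from complex to complex, the step releases less energy than the forecaster expected.

B: How far has each bond changed at the transition state?

A: GFN2-xTB provided the Wiberg bond orders. Around H2, the saddle point shows a bond order of 0.64 for N2-H2 in the transition state and a bond order of 0.24 for O5-H2. Around H1, it shows a bond order of 0.39 for N1-H1 and a bond order of 0.48 for H1-O11. The guess that H2 would move first did not hold, as H1 is further along at the saddle point. The heavy atoms show a bond order of 1.21 for C7-O5, a bond order of 0.83 for N1-C7 and a bond order of 1.31 for O11-C6.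

B: And the distances, starting with H2?

A: The reactants have N2-H2 at 1.04 Å at the start of the path. The optimised saddle point has N2-H2 at 1.12 Å at the transition state and an O5-H2 distance of 1.39 Å at the saddle point. The products have O5-H2 of length 1.00 Å at the product end.

B: Now H1, on the side of N1.

A: The reactants have an N1-H1 separation of 1.05 Å at the reactant end. The saddle point has N1-H1 at 1.34 Å at the transition state. The forecast of 1.20 Å for N1-H1 turned out 0.14 Å too short.

B: And on the side of O11?

A: The products have H1-O11 measuring 0.99 Å at the product end of the path. The saddle point has H1-O11 of length 1.18 Å in the transition structure. The guess of 1.35 Å for H1-O11 lay 0.17 Å too long. The potential was built to copy ωB97M-V/def2-TZVPD. The energy of the saddle point was lowered by three tenths of a kcal/mol, a correction fitted to DFT on like steps. Electronic energies hold no zero-point energy, while a hydrogen moves in this step.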